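At the reactant end of the path the alcohol and the imine stand as drawn, and every bond is still the one shown on the left of the arrow: `CCC[CH2:5][OH:3].CS(=O)(=O)/[N:6]=[CH:8]/C>>CCC[CH:5]=[O:3].CS(=O)(=O)[NH:6][CH2:8]C`. As drawn, from left to right, this step is an uncatalysed transfer of two hydrogens from an alcohol to an imine.

Read the left side atom by atom. In the alcohol, C5 is the end carbon of a straight chain of four carbons. It carries O3, and it carries H5 as one of its two hydrogens. O3 carries H3. In the imine, C8 is double-bonded to N6. C8 also bears a methyl group and one hydrogen, and N6 bears the sulfur of a methanesulfonyl group.

Now read the right side. C5 is double-bonded to O3, and H5 and H3 have left that molecule. C8 and N6 are joined by a single bond, C8 carries the former H5, and N6 carries the former H3. Two bonds form, H5-C8 and H3-N6. Two bonds break, H5-C5 and O3-H3. In the same step C5-O3 rises to a double bond and C8-N6 drops to a single bond. The propyl chain on C5, the methyl group on C8, and the sulfur with its two oxygens and its methyl group carry over from left to right as drawn.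

Both hydrogens leave one molecule and arrive on the other, and that opens several questions, taken here one at a time. Two conventions come first. Here the level is B3LYP-D3(BJ)/def2-SVP in the gas phase, energies are told in electronic energy and a barrier is measured from the complex of the two partners, save where something else is named. Bond orders are Wiberg bond orders in the IAO basis.

On the way up, where do H5 and H3 stand relative to their old partners, C5 and O3, and their new ones, C8 and N6? Once 26% of the stretch of the path in which the bonds change lies behind, the electronic energy at B3LYP-D3(BJ)/def2-SVP in the gas phase has come to 18.6 kcal/mol above the complex of the two partners; H5-C8 measures 1.66 Å (bond order 0.13), H3-N6 measures 1.57 Å (0.17), H5-C5 measures 1.12 Å (0.81), O3-H3 measures 0.99 Å (0.71).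

Where on the path does the transition state lie? The transition state is reached at 52% of the stretch of the path in which the bonds change.

How high is that saddle point? The climb comes out as a barrier that comes to 29.0 kcal/mol above the complex of the two partners, in electronic energy at B3LYP-D3(BJ)/def2-SVP in the gas phase. Beside it stands a barrier that comes to 34.0 kcal/mol above the complex of the two partners, in electronic energy at ωB97M-V/def2-TZVP//B3LYP-D3(BJ)/def2-SVP in the gas phase.

Is this transition state early, central or late? Early or late is judged here by the bond orders: on average the four forming and breaking bonds have come 48% of their way at the transition state (early under 40%, late over 60%), which makes it central; the place on the way, in per cent of the stretch, is a second measure. The path has a single stage.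

What is left of H5-C5 and O3-H3 on the way down, and how do H5-C8 and H3-N6 stand there? Once 98% of the stretch of the path in which the bonds change lies behind, the electronic energy at B3LYP-D3(BJ)/def2-SVP in the gas phase has come to 7.8 kcal/mol above the complex of the two partners; H5-C8 measures 1.11 Å (bond order 0.87), H3-N6 measures 1.03 Å (0.82), H5-C5 measures 1.83 Å (0.07), O3-H3 measures 1.67 Å (0.09).

At 98% of that stretch the path is not yet at its end: the energy there lies 19.0 kcal/mol above the minimum at the product end of the path. The calculation finds a -11.2 kcal/mol reaction energy between the minima at the two ends of the path, in electronic energy at B3LYP-D3(BJ)/def2-SVP in the gas phase.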